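Note to self, start with what sits at the reacting atoms in `COc1cccc(/[CH:8]=[CH:3]/[CH2:2][O:7][C:1](C(Cl)(Cl)Cl)=[NH:6])c1>>COc1cccc([C@@H:8]([CH:3]=[CH2:2])[NH:6][C:1](C(Cl)(Cl)Cl)=[O:7])c1`: on the left, C8 carries a benzene ring with a methoxy group meta to it, and C1 carries a trichloromethyl group. As drawn, from left to right, this step is a [3,3]-sigmatropic rearrangement of an allylic imidate to an amide (the Overman type).

The reactant is a trichloroacetimidate. C1 is the imidate carbon, with a double bond to N6, which bears one hydrogen, and a single bond to O7. O7 links C1 to C2, a methylene carbon, and C2 is bonded to C3. C3 and C8 share the alkene, drawn trans, and each of the two bears one hydrogen.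

Now the bonds. N6-C8 forms, joining the imidate nitrogen to the ring-bearing carbon at the other end of the allyl unit. O7-C2 breaks. C1-O7 rises to a double bond, and N6-C1 drops to a single bond. On the carbon side, C2-C3 rises to a double bond, and C3-C8 drops to a single bond.

The product is a trichloroacetamide, with C1 as its carbonyl carbon and N6 as its amide nitrogen. C2 ends up as the terminal methylene of a vinyl group on C8. C8 is a stereocentre in the product, bonded to N6, C3, the benzene ring and one hydrogen, and it is drawn with one configuration. In the calculation, the reacting atoms form a ring of six atoms at the saddle point, in a chair shape.

The structures are the gas-phase ones throughout, and a solvent model is laid on them in single-point calculations; every barrier here is an electronic energy at B3LYP-D3(BJ)/def2-SVP; each barrier stands above the reactant at its lowest located minimum. In the gas phase this step's barrier is 29.0 kcal/mol; in a conductor-like polarizable continuum model of acetonitrile it is 26.4 kcal/mol: a change of -2.6 kcal/mol. Looking at all 395 counted steps of this class, the shifts centre on a median of -1.9 kcal/mol, with eight of ten inside -3.3 kcal/mol to -0.4 kcal/mol; this step belongs to those counted and lies within that span. Should a further step of the class come up, the class's rule gives that step's barrier in the conductor-like model of acetonitrile as the one in the gas phase less 1.9 kcal/mol, in most cases within 1.5 kcal/mol (so far does the span reach from its median); the margin takes up the spread of the shift: how near a continuum model comes to a real solvent is another matter; more than half of the median shift is margin here (1.5 kcal/mol of 1.9 kcal/mol): the direction carries to a further step, the size much less so. Taking this step as the case, 29.0 kcal/mol less 1.9 kcal/mol is 27.1 kcal/mol, and the calculation in the conductor-like model of acetonitrile has 26.4 kcal/mol, and that leaves 0.7 kcal/mol, inside the margin; had nothing been taken off, 2.6 kcal/mol would lie between the two.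

How often such an estimate holds was counted on some computed cases of the class; for further cases it may hold less often.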